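Start with what the drawing gives. In the ketene `CC[C:4](C)=[C:9]=O`, C4 carries an ethyl and a methyl group and is double-bonded to C9, and C9 carries the ketene oxygen. In formaldehyde `[CH2:8]=[O:1]`, C8 has only its two hydrogens and is double-bonded to O1. The product `CC[C@@:4]1(C)[CH2:8][O:1][C:9]1=O` is a four-membered lactone. The bonds that change: C4-C8 forms, C9-O1 forms, C4-C9 drops to a single bond, C8-O1 drops to a single bond. C4 ends up quaternary, with the ethyl, the methyl, C8 and C9 around it.

The forecaster reasoned that formaldehyde is a poor nucleophile at oxygen, so no strong donor would ease the step. It reasoned that the alkyl groups on C4 would help the polar character of the transition state. For the overall energy, the forecaster argued that the step trades two pi bonds for two new single bonds, one carbon-carbon and one carbon-oxygen. It expected the ketene to give up its cumulated arrangement for an ester-type carbonyl. It judged that gain to exceed the cost of the four-membered ring and the new quaternary carbon. The step should therefore run downhill.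

Next question: how high is the climb? Convention for these notes: energies are given in electronic energy at ωB97M-V/def2-TZVP//B3LYP-D3(BJ)/def2-SVP in the gas phase, unless something else is named, and a barrier is counted from the separated molecules. The calculation gives a 23.9 kcal/mol barrier in electronic energy above the separated molecules at ωB97M-V/def2-TZVP//B3LYP-D3(BJ)/def2-SVP in the gas phase. The blind forecast of 31.0 kcal/mol for the barrier in electronic energy above the separated molecules at ωB97M-V/def2-TZVP//B3LYP-D3(BJ)/def2-SVP in the gas phase lies 7.1 kcal/mol over the calculated value. For the whole step, the computed result is a -40.4 kcal/mol reaction energy in electronic energy between the separate, relaxed molecules of the two sides at ωB97M-V/def2-TZVP//B3LYP-D3(BJ)/def2-SVP in the gas phase. Concerning that energy of the step, the blind forecast of -34.0 kcal/mol for the reaction energy in electronic energy between the separate, relaxed molecules of the two sides at ωB97M-V/def2-TZVP//B3LYP-D3(BJ)/def2-SVP in the gas phase lies 6.4 kcal/mol over the calculated value.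

Now the starting point of the count. The two partners also form a complex, and from that minimum the calculation has a 27.7 kcal/mol barrier in electronic energy above the complex of the two partners at ωB97M-V/def2-TZVP//B3LYP-D3(BJ)/def2-SVP in the gas phase. The gap between the two zeros can also be read at the level of the geometries. Counted from the complex of the two partners the barrier in electronic energy at B3LYP-D3(BJ)/def2-SVP in the gas phase is 5.8 kcal/mol higher than counted from the separated molecules. Keep basis-set superposition in mind: with a double-zeta basis, partners that sit close use each other's basis functions, so the complex and the saddle point both come out a few kcal/mol too low relative to the separated molecules.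

Next, the geometries stay fixed and only the energy method changes. On the geometries optimised at B3LYP-D3(BJ)/def2-SVP, the saddle point's and those of the minima on both sides, the barrier in electronic energy above the separated molecules in the gas phase comes to 21.0 kcal/mol at B3LYP-D3(BJ)/def2-SVP, 24.6 kcal/mol at B3LYP/6-31G(d), 19.5 kcal/mol at B3LYP-D3(BJ)/6-31G(d), 25.9 kcal/mol at ωB97X-D/6-311+G(d,p) and 23.9 kcal/mol at ωB97M-V/def2-TZVP. Each of these can be set against the geometry's own level. Going from B3LYP-D3(BJ)/def2-SVP to B3LYP/6-31G(d)//B3LYP-D3(BJ)/def2-SVP, in electronic energy in the gas phase, raises the barrier, counted from the separated molecules, by 3.6 kcal/mol. In the same comparison, going from B3LYP-D3(BJ)/def2-SVP to B3LYP-D3(BJ)/6-31G(d)//B3LYP-D3(BJ)/def2-SVP, in electronic energy in the gas phase, lowers the barrier, counted from the separated molecules, by 1.5 kcal/mol. The third shift to note: going from B3LYP-D3(BJ)/def2-SVP to ωB97X-D/6-311+G(d,p)//B3LYP-D3(BJ)/def2-SVP, in electronic energy in the gas phase, raises the barrier, counted from the separated molecules, by 4.8 kcal/mol.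

Continuum solvents go at the end of these notes. For acetonitrile, going from the gas phase to a conductor-like polarizable continuum model of acetonitrile at B3LYP-D3(BJ)/def2-SVP, in electronic energy, moves the barrier, counted from the separated molecules, by 0.1 kcal/mol, which counts as about the same, and going from the gas phase to the SMD (solvation model based on density) continuum model of acetonitrile at B3LYP-D3(BJ)/def2-SVP, in electronic energy, moves the barrier, counted from the separated molecules, by 0.4 kcal/mol, which counts as about the same. For toluene, going from the gas phase to a conductor-like polarizable continuum model of toluene at B3LYP-D3(BJ)/def2-SVP, in electronic energy, moves the barrier, counted from the separated molecules, by 0.1 kcal/mol, which counts as about the same, and going from the gas phase to the SMD (solvation model based on density) continuum model of toluene at B3LYP-D3(BJ)/def2-SVP, in electronic energy, moves the barrier, counted from the separated molecules, by 0.1 kcal/mol, which counts as about the same.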